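The bonds to watch in `FC(F)[C:4]#[N+:8][S-:7].C[C:1](C)=[CH:9]C=O>>C[C:1]1(C)[C:4](C(F)F)=[N:8][S:7][C@H:9]1C=O` are C4-C1 and S7-C9, the two that form. Nothing is cut outright: C1-C9 drops to a single bond and C4-N8 drops to a double bond. Reading the left side, we find C4, N8 and S7 in a row, with the formal plus charge on N8 and the formal minus charge on S7, and C4 carries the difluoromethyl group. On the other molecule, C1 carries two methyl groups and C9 carries the aldehyde group. The product on the right has no formal charges and contains a ring of five atoms.

The step drawn here, read from left to right, is a 1,3-dipolar cycloaddition of a nitrile sulfide to an alkene.

So what do we write on the board as its barrier? Which kind of energy do we quote, and from which zero do we count? How far apart do those choices put the numbers?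

Let us fix our terms before any number goes up. Unless something else is named, an energy here is an electronic energy at ωB97M-V/def2-TZVP on geometries from B3LYP-D3(BJ)/def2-SVP in the gas phase, and a barrier is counted from the separated molecules.

On that footing, the calculation gives the step a barrier in electronic energy above the separated molecules at ωB97M-V/def2-TZVP//B3LYP-D3(BJ)/def2-SVP in the gas phase that comes to 7.7 kcal/mol. Now we walk through the kinds of energy in turn. With zero-point energy included, we write a barrier in electronic energy with zero-point energy above the separated molecules at ωB97M-V/def2-TZVP//B3LYP-D3(BJ)/def2-SVP in the gas phase that comes to 9.1 kcal/mol. Enthalpy is the next entry on our board, as a barrier in enthalpy above the separated molecules at ωB97M-V/def2-TZVP//B3LYP-D3(BJ)/def2-SVP in the gas phase that comes to 8.4 kcal/mol. Then comes free energy, with a barrier in free energy (harmonic, 1 atm) above the separated molecules at ωB97M-V/def2-TZVP//B3LYP-D3(BJ)/def2-SVP in the gas phase that comes to 23.1 kcal/mol. Treating the low modes differently, we note a barrier in free energy (low modes after Grimme, 1 atm) above the separated molecules at ωB97M-V/def2-TZVP//B3LYP-D3(BJ)/def2-SVP in the gas phase that comes to 23.3 kcal/mol.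

One more choice concerns the reference state. The standard state of a free energy for dissolved molecules is a fixed concentration of each species, in place of a fixed gas pressure. Our list now takes in a barrier in free energy (harmonic, 1 M) above the separated molecules at ωB97M-V/def2-TZVP//B3LYP-D3(BJ)/def2-SVP in the gas phase that comes to 21.2 kcal/mol. Beside it we put a barrier in free energy (low modes after Grimme, 1 M) above the separated molecules at ωB97M-V/def2-TZVP//B3LYP-D3(BJ)/def2-SVP in the gas phase that comes to 21.4 kcal/mol.

From where do we count, though? Everything on the board so far starts from the two molecules apart. The calculation also assigns the step a barrier in electronic energy above the complex of the two partners at ωB97M-V/def2-TZVP//B3LYP-D3(BJ)/def2-SVP in the gas phase that comes to 16.8 kcal/mol. The same zero, taken for free energy, carries a barrier in free energy (harmonic, 1 atm) above the complex of the two partners at ωB97M-V/def2-TZVP//B3LYP-D3(BJ)/def2-SVP in the gas phase that comes to 20.9 kcal/mol.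

Now we set the two zeros side by side. Counted from the complex of the two partners the barrier in electronic energy at B3LYP-D3(BJ)/def2-SVP in the gas phase is 11.3 kcal/mol higher than counted from the separated molecules. The depth of the complex is no sharp number here: in a double-zeta basis close partners borrow each other's basis functions, and that lowers both the complex and the transition state by a few kcal/mol against the separated molecules.

Where does the step lead? The path ends with a reaction energy in electronic energy between the minima at the two ends of the path at B3LYP-D3(BJ)/def2-SVP in the gas phase that comes to -31.9 kcal/mol. We also record a reaction energy in electronic energy between the minima at the two ends of the path at ωB97M-V/def2-TZVP//B3LYP-D3(BJ)/def2-SVP in the gas phase that comes to -44.0 kcal/mol.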